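On seeing `C[S:1]C.C=CC[CH2:3][F:5]>>C=CC[CH2:3][S+:1](C)C.[F-:5]`, the forecaster reasoned that fluoride would be a very poor leaving group. The step drawn here, read from left to right, is a bimolecular alkylation of a sulfide by an alkyl halide to a sulfonium salt. Partner A is `C[S:1]C`, which bears S1, and partner B is `C=CC[CH2:3][F:5]`, which bears C3 and F5.

Before anything is estimated, the drawing has to be read with care. S1 carries two methyl groups. C3 is a methylene end bearing F5, and one further methylene group lies between it and the double bond, which the drawing leaves unchanged. S1-C3 forms and C3-F5 breaks. Two neutral molecules go in; a cation with three carbons on sulfur and a free fluoride anion come out.

What could be said from that alone? The forecaster argued that the carbon-fluorine bond would be short and strong, and that the departing ion would be small and hard. It thought partner A would be only a moderately nucleophilic sulfur donor. The forecaster judged that the barrier would have to pay for all this, along with the penalty of bringing two molecules together. It expected C3-F5 to be stretched considerably at the transition state. It expected S1-C3 to stay beyond its final length there. The forecaster reasoned that the step would be uphill because neutral molecules become ions, and it concluded that the transition state would be late.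

What has to be known, then? The lengths of the two changing bonds need a starting point. The optimised path opens with C3-F5 measuring 1.42 Å at the reactant end of the path, and its saddle point has C3-F5 measuring 2.02 Å at the transition state. The forecast of 2.00 Å for C3-F5 was 0.02 Å too short, which counts as a hit. And the bond that forms? The product carries S1-C3 measuring 1.84 Å at the product end of the path, and the saddle point shows S1-C3 measuring 2.37 Å at the transition state. The forecast of 2.35 Å for S1-C3 was 0.02 Å too short, which counts as a hit. How are the three atoms arranged at that point? The saddle point has an angle S1-C3-F5 of 164° at the transition state.

Lengths alone do not say how much of each bond remains, so a second measure is needed. By bond order is meant the Wiberg bond order in the IAO basis, by charge the IAO charge, at B3LYP-D3(BJ)/ma-def2-SVP (with p functions on hydrogen). Which bond orders does the saddle point carry? It has S1-C3 with a bond order of 0.48 at the transition state and C3-F5 with a bond order of 0.30. How far is that along each bond's own change? S1-C3 has made 50% of its change in bond order, and C3-F5 has made 66% of its change in bond order. The two forming and breaking bonds have made 58% of their change in bond order on average, and the calculation adds a synchronicity of 0.86 at the transition state. The blind forecast that the transition state would be late does not hold: the saddle point is central. Along the path the bonds change in one stage. Has charge moved by then? Partner A has given up 0.37 e of charge at the transition state, and partner B has taken up 0.37 e of charge at the transition state.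

Only now can the question of cost be put, and it needs a convention. For what comes next, energies are given in free energy (harmonic, 1 M) at PBE0-D3(BJ)/def2-TZVP//B3LYP-D3(BJ)/ma-def2-SVP (with p functions on hydrogen) in a conductor-like polarizable continuum model of acetonitrile, unless something else is named, and a barrier is counted from the separated molecules; the geometries were optimised in that medium too. How do the two ends of the step compare? Between them lies a reaction energy of 24.4 kcal/mol in free energy (harmonic, 1 M) between the separate, relaxed molecules of the two sides at PBE0-D3(BJ)/def2-TZVP//B3LYP-D3(BJ)/ma-def2-SVP (with p functions on hydrogen) in a conductor-like polarizable continuum model of acetonitrile. What does the saddle point cost, and which partner pays? Electronic energy can answer that, by splitting the cost into its parts. The 0.2 kcal/mol of electronic energy to distort partner A, the 42.2 kcal/mol of electronic energy to distort partner B and the electronic interaction energy of -16.3 kcal/mol between them add up to the barrier of 26.1 kcal/mol in electronic energy above the separated molecules at B3LYP-D3(BJ)/ma-def2-SVP (with p functions on hydrogen) in a conductor-like polarizable continuum model of acetonitrile. One height is still open, the one in free energy. For that, the computed step has a barrier in free energy (harmonic, 1 M) above the separated molecules at PBE0-D3(BJ)/def2-TZVP//B3LYP-D3(BJ)/ma-def2-SVP (with p functions on hydrogen) in a conductor-like polarizable continuum model of acetonitrile that comes to 39.7 kcal/mol. The blind forecast of 37.0 kcal/mol for the barrier in free energy (harmonic, 1 M) above the separated molecules at PBE0-D3(BJ)/def2-TZVP//B3LYP-D3(BJ)/ma-def2-SVP (with p functions on hydrogen) in a conductor-like polarizable continuum model of acetonitrile was 2.7 kcal/mol too low.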